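A: Look at `C[CH2:9][C:2](=[O:4])[C:1](N)=[C:6]=N>>[H]/N=[C:6](/[C:1](N)=[C:2]=[O:4])[CH2:9]C`. In the reactant `C[CH2:9][C:2](=[O:4])[C:1](N)=[C:6]=N` the methylene carbon C9 of the ethyl group is bonded to C2, which bears O4. In the product `[H]/N=[C:6](/[C:1](N)=[C:2]=[O:4])[CH2:9]C` the same C9 is bonded to C6. As drawn, C9-C6 forms and C9-C2 breaks. Which other reactions change the same bonds?

B: One moment, I want the drawing complete. C1 stands between C2 and C6 and keeps its amino group on both sides of the arrow. The ethyl group therefore moves from one neighbour of C1 to the other. What happens along the chain from O4 to C6?

A: In the reactant C1-C6 is drawn double, as part of the cumulated unit that ends in nitrogen, and C2-C1 is drawn single. In the product C1-C6 drops to a single bond. C2-C1 rises to a double bond, so the cumulated unit now ends in O4. C6 becomes the carbon of an imine.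

B: Good. Now to your question. By what are the members one class?

A: I have looked that up.

The members of the class share this much: C9-C6 forms, C9-C2 breaks, and C2-C1 and C2-O4 and C1-C6 change their bond order, from one reactant molecule, in the RGD1 data set, computed anew at B3LYP-D3(BJ)/def2-SVP. Nothing else is shared by rule.

The numbers of the class are counted over 55 of the reactions of this class from the RGD1 data set that we have computed anew, each with a path of our own that joins its two ends.

B: Then we need a convention before an energy is named.

A: Throughout our talk, energies are given in electronic energy at ωB97M-V/def2-TZVP//B3LYP-D3(BJ)/def2-SVP in the gas phase, unless something else is named, and a barrier is counted from the minimum at the reactant end of the path. The anchor is a median barrier of the class of 66.0 kcal/mol in electronic energy above the minimum at the reactant end of the path.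

B: How wide is the spread around it?

A: At one end stands a 10th-percentile barrier of the class of 47.8 kcal/mol. At the other end stands a 90th-percentile barrier of the class of 89.3 kcal/mol.

B: What does the card say for our ethyl shift when this reaction itself is kept out of the count?

A: Set against the later calculation, the class card's estimate of 66.2 kcal/mol for the barrier in electronic energy above the minimum at the reactant end of the path at ωB97M-V/def2-TZVP//B3LYP-D3(BJ)/def2-SVP in the gas phase, made without this reaction, came out 8.4 kcal/mol too high.

B: And how good is such an estimate across the set?

A: The test by leaving out gives a mean absolute error of 13.1 kcal/mol for the card's own estimate of the barrier in electronic energy (the median of the other members), each member left out in turn. In the same test, for 7% of the members the left-out estimate lies within two kcal/mol of the calculated barrier.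

B: Now the case itself. How high is the climb, and where does the path end?

A: The path of this reaction has a 57.8 kcal/mol barrier in electronic energy above the minimum at the reactant end of the path at ωB97M-V/def2-TZVP//B3LYP-D3(BJ)/def2-SVP in the gas phase. Between its ends lies a reaction energy of -3.0 kcal/mol in electronic energy between the minima at the two ends of the path at ωB97M-V/def2-TZVP//B3LYP-D3(BJ)/def2-SVP in the gas phase.

B: Where on the path does the saddle point lie?

A: By the calculation's own criterion, this is a central transition state.

B: That leaves the lengths. C9, C2, C1 and C6 form a ring of four atoms at the saddle point, with O4 outside it. How long do the two bonds to C9 get in the set?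

A: The upper range is marked by a 90th-percentile C9-C6 length of 2.38 Å at the transition states of the class and a 90th-percentile C9-C2 length of 2.33 Å.

B: And the card's estimates for our two bonds?

A: For the forming bond, the class card's estimate of 1.95 Å for C9-C6 at the transition state, made without this reaction, came out 0.10 Å too short. For the breaking bond, the class card's estimate of 1.94 Å for C9-C2 at the transition state, made without this reaction, came out 0.05 Å too short.

B: How do the two calculated lengths stand to one another?

A: In the optimised saddle point, C9-C6 at the transition state, 2.05 Å, is longer than C9-C2, 1.99 Å.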